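Bonds to make and break in `Fc1cccc([C:1]2=[CH:2][CH:8]=[CH:5][CH2:6][S:9]2)c1>>Fc1cccc([C:1](/[CH:2]=[CH:8]\[CH:5]=[CH2:6])=[S:9])c1`: S9-C6 has to break, and no bond between a new pair of atoms has to form. As drawn, from left to right, this step is a six-electron ring opening of a 2H-thiopyran, in which the bond from sulfur to the saturated ring carbon breaks, to an open-chain thiocarbonyl compound with a cis middle double bond. Reactant first, `Fc1cccc([C:1]2=[CH:2][CH:8]=[CH:5][CH2:6][S:9]2)c1`: a six-membered ring of S9, C1, C2, C8, C5 and C6. Sulfur is the one heteroatom in it, joined by single bonds to C1 and C6. C6 is the methylene carbon and carries two hydrogens. C1 carries the meta-fluorophenyl group and has no hydrogen; C2, C8 and C5 carry one hydrogen each. The ring's two double bonds are C2-C1 and C5-C8, linked through the single bond C8-C2. Redrawing the rest of the bonds along the chain: S9-C1 rises to a double bond, C2-C1 drops to a single bond, C8-C2 rises to a double bond, C5-C8 drops to a single bond, and C6-C5 rises to a double bond. In `[CH2:6]=[CH:5]/[CH:8]=[CH:2]\[C:1](=[S:9])c1cccc(F)c1` the ring is gone: S9 is a terminal sulfur on C1, and C6 is a methylene end of the chain. Counted from the reactant at its lowest located minimum: electronic energies, gas phase, geometries from B3LYP-D3(BJ)/def2-SVP throughout. The barrier of this step: 26.7 kcal/mol at B3LYP-D3(BJ)/def2-SVP; 27.0 kcal/mol at B3LYP-D3(BJ)/def2-TZVP; the move, +0.3 kcal/mol. In its class, 290 steps computed alike, the same change comes to +0.3 kcal/mol in the median and to between +0.1 kcal/mol and +0.7 kcal/mol in eight of ten: this step lies inside that span. The class's median move, +0.3 kcal/mol, is slight, and the allowance is what counts; for a next step of this class computed alike, add the class's median to its barrier at B3LYP-D3(BJ)/def2-SVP and allow 0.4 kcal/mol either way for the barrier at B3LYP-D3(BJ)/def2-TZVP: eight of ten or more of the steps counted came within the allowance. This step's own barriers, 26.7 kcal/mol at B3LYP-D3(BJ)/def2-SVP and 27.0 kcal/mol at B3LYP-D3(BJ)/def2-TZVP, differ by 0.3 kcal/mol; the sum comes to 27.0 kcal/mol with the median, 0.0 kcal/mol away: within the allowance. This step belongs to the 290 steps counted.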